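Which groups sit on or next to the reacting atoms of `C/[N+:9]([CH2-:5])=[CH:6]/[C:2](C)=O.CO[C:8](C)=[CH2:4]>>CO[C@@:8]1(C)[CH2:5][N:9](C)[C@H:6]([C:2](C)=O)[CH2:4]1`?

In `[CH2-:5]/[N+:9](C)=[CH:6]\[C:2](C)=O`, N9 carries a formal positive charge and a methyl group. It is joined to the methylene end C5, which carries a formal negative charge, and by a double bond to C6. C6 bears one hydrogen and an acetyl group, attached through its carbonyl carbon C2. In `[CH2:4]=[C:8](C)OC`, the double bond C4-C8 joins the unsubstituted methylene end C4 to C8, which bears a methoxy group and a methyl group.

What kind of step is this?

The step drawn here, read from left to right, is a 1,3-dipolar cycloaddition of an azomethine ylide to an alkene.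

Which bonds change, and between which atoms?

Two bonds form: C6-C4 joins the acetyl-bearing carbon of the ylide to the methylene end of the alkene, and C5-C8 joins the methylene end of the ylide to the methoxy-bearing carbon. C4-C8 and C6-N9 each drop to a single bond.

What is new in the product?

In `CO[C@:8]1(C)[CH2:4][C@@H:6]([C:2](C)=O)[N:9](C)[CH2:5]1`, the two new bonds close a five-membered ring that contains N9, which is now neutral. C5 and C4 are the two methylene groups of that ring. C8 bears the methoxy group and the methyl group between its two ring bonds, and C6 bears the acetyl group and one hydrogen; both are stereocentres as drawn.

Both barriers start from the separated molecules; B3LYP-D3(BJ)/def2-SVP is the level of geometries, harmonic frequencies and energies alike; the gases are ideal, 1 atm each, 298.15 K; in this class two molecules meet at the saddle point.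

Zero-point energy, thermal enthalpy and entropy all change on the way up; the first two changes, and minus the temperature times the third, make the electronic barrier a free energy of activation.

A correction of +14.1 kcal/mol leads from this step's barrier of 9.0 kcal/mol in electronic energy to 23.1 kcal/mol in free energy.

Taken alone the entropy term amounts to +13.5 kcal/mol; joining two freely moving molecules into one unit at the saddle point trades translation and rotation for vibration.

Four in five of 170 counted steps of the class show a correction from +13.3 kcal/mol to +15.2 kcal/mol, median +14.3 kcal/mol; this step's correction lies inside that range.

With 14.3 kcal/mol added, the electronic barrier met the barrier in free energy within 1.0 kcal/mol in at least four of five counted steps; the same serves for a further step of the class.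

Here: 9.0 kcal/mol plus 14.3 kcal/mol makes 23.3 kcal/mol, against 23.1 kcal/mol computed: 0.2 kcal/mol apart, inside the margin.

How often such an estimate holds was counted on some computed cases of the class; for further cases it may hold less often.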